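Two amino groups flank the carbon-carbon double bond of this open-chain molecule, one on each alkene carbon; one of those carbons also bears a methoxymethyl group, the other a methyl group: `C[O:3][CH2:4]/[C:5](N)=[C:9](/C)N>>C[O:3][C@@:9](C)(N)[C:5](N)=[CH2:4]`. In this step a carbon-oxygen bond forms, a carbon-oxygen bond breaks, a carbon-carbon single bond becomes a double bond and a carbon-carbon double bond becomes a single bond; the steps of its class, steps that start from one molecule, taken from two public data sets and computed anew, all share this pattern of bonds between the same elements. In the steps of one class the same bonds change and the same ones share an atom; the members have at most 10 non-hydrogen atoms.

The reactant holds eight non-hydrogen atoms: five carbons, two nitrogens and one oxygen. The double bond runs between C5 and C9. C5 carries the methoxymethyl group, whose oxygen is O3 and whose methylene carbon is C4, and C9 carries the methyl group. Neither alkene carbon bears a hydrogen, and the molecule has no ring. O3 is attached to C4 and C4 to C5, so O3 stands three bonds from C9. The step joins O3 to C9: the C9-O3 bond forms and the C4-O3 bond breaks. C5-C9 drops to a single bond and C4-C5 rises to a double bond. At the saddle point the reacting atoms O3, C4, C5 and C9 form a ring of four atoms. The product is again a single open-chain molecule. Its new double bond ends in C4, now a methylene end, and C9 now bears four different groups: methoxy, methyl, amino and the alkene carbon C5, which makes C9 a stereocentre.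

B3LYP-D3(BJ)/def2-SVP for energies, geometries and harmonic frequencies alike, an ideal gas at 298.15 K and 1 atm; in this class one molecule passes through the saddle point, and barriers count from the minimum at the reactant end of the path. The Gibbs free energy of activation is the electronic barrier plus the changes in zero-point energy and thermal enthalpy, plus the entropy term, which is minus the temperature times the change in entropy. -4.2 kcal/mol: that is the correction of this step, whose barrier is 55.1 kcal/mol in electronic energy and 50.9 kcal/mol in free energy. The entropy term alone comes to -1.0 kcal/mol: a single molecule keeps its translation and nearly all its rotation on the way to the saddle point. 284 of this class's steps give a median correction of -2.2 kcal/mol; their middle four fifths span -3.3 kcal/mol to -0.7 kcal/mol; the step told here lies under that range. To estimate a further step of this class, take 2.2 kcal/mol off its electronic barrier and expect to be within 1.5 kcal/mol, as for at least four in five counted steps. For this step the median correction gives 52.9 kcal/mol, the computed barrier 50.9 kcal/mol: a gap of 2.0 kcal/mol, outside the margin.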